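Notes to self on a pair that differs in one group. Reading the drawn structures first: the reactant of the hydrogen member is `C[C:2](=O)[CH2:1]N[C:4](N)=[O:8]`. C1 is a methylene carbon between the ketone carbon C2, which bears a methyl group, and the inner nitrogen of a urea unit. That nitrogen is bonded to C4, and C4 carries an amino group and the double bond to O8. In the product `C[C:2](=O)[O:8][C:4]1(N)N[CH2:1]1` there is a three-membered ring made of C1, C4 and the nitrogen between them, and C2 sits in an ester group through O8. Going by the drawings, C1-C4 forms, C2-O8 forms and C1-C2 breaks, while C4-O8 drops to a single bond. The four reacting atoms make a ring of four atoms at the transition state.

The hydroxy member has a hydroxy group in place of one hydrogen on C1, directly on an atom that gives up one bond and receives another.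

What would one guess from structures alone? The forecaster pictured C1 at the transition state as a bridging carbon short of electrons. It reasoned that an oxygen lone pair on C1 should feed into this centre and stabilise the positive charge developing there. It thought that the same donation should weaken the C1-C2 bond in the reactant. The forecaster judged this donation to be the dominant effect, so the hydroxy member should reach its transition state more easily.

Conventions before any energy: barriers are counted from the reactant as the data set optimised it on its own; unless something else is named they are given in electronic energy, in the gas phase, at B3LYP-D3/TZVP. The energies are the RGD1 data set's own, at B3LYP-D3/TZVP; the set assigned each saddle point to its reaction with a trained classifier and reports no path followed from any of them at a DFT level; bond orders and charges are ours, at B3LYP-D3(BJ)/def2-SVP on the data set's geometries.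

On the two barriers: the blind forecast that the hydroxy member would have the lower barrier does not hold: the barrier in electronic energy at B3LYP-D3/TZVP in the gas phase (above the reactant as the data set optimised it on its own) for the hydrogen member, 85.3 kcal/mol, and that for the hydroxy member, 86.3 kcal/mol, are about the same. As a difference between the members, the calculation finds that the barrier in electronic energy at B3LYP-D3/TZVP in the gas phase (above the reactant as the data set optimised it on its own) of the hydroxy member and that of the hydrogen member lie 1.0 kcal/mol apart, which counts as about the same.

Now the transition states; bond orders are Wiberg bond orders in the IAO basis, at B3LYP-D3(BJ)/def2-SVP on the data set's geometries. The group stands on C1. The bonds to ask about are the two that C1 exchanges. For the breaking bond, at the transition state of the hydrogen member, C1-C2 is further along than C1-C4. Against the ester closure, C1-C2 and C2-O8 are about equally far along at the transition state of the hydrogen member, and C2-O8 is further along than C1-C4 at the transition state of the hydrogen member. Turning to the other member, at the transition state of the hydroxy member, C1-C4 is less advanced than C2-O8. Setting the two side by side, the two members are about the same in the C1-C4 distance, the C2-O8 distance, the C1-C2 distance, the share of its change in bond order that C1-C4 has made, the share of its change in bond order that C2-O8 has made and the share of its change in bond order that C1-C2 has made, all at the transition state. On position, the transition state is central in both members. For the product side, the calculation gives a reaction energy of 38.1 kcal/mol in electronic energy at B3LYP-D3/TZVP in the gas phase (between the molecules of the two sides, each as the data set optimised it on its own) for the hydrogen member. Next to it stands a reaction energy of 38.6 kcal/mol in electronic energy at B3LYP-D3/TZVP in the gas phase (between the molecules of the two sides, each as the data set optimised it on its own) for the hydroxy member. Set against each other, the reaction energy in electronic energy at B3LYP-D3/TZVP in the gas phase (between the molecules of the two sides, each as the data set optimised it on its own) for the hydrogen member, 38.1 kcal/mol, and that for the hydroxy member, 38.6 kcal/mol, are about the same.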